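Bonds to sort out in `C1CO[B:1]([CH2:5][CH:8]=[CH2:9])O1.CCC[CH:7]=[O:2]>>CCC[C@@H:7]([CH2:9][CH:8]=[CH2:5])[O:2][B:1]1OCCO1`: C9-C7 and B1-O2 have to be made, and C5-B1 has to be broken. The step drawn here, read from left to right, is an allylboration of an aldehyde.

The boron partner, `[CH2:9]=[CH:8][CH2:5][B:1]1OCCO1`, holds B1 in a five-membered ring with two oxygens and two methylene carbons. B1 also carries an allyl group, bonded through its methylene carbon C5. In that group C5 is bonded to C8, and C8 is double-bonded to the end carbon C9, which bears two hydrogens. The other partner, `CCC[CH:7]=[O:2]`, is butanal: C7 carries one hydrogen and a propyl chain and is double-bonded to O2. The product, `[CH2:5]=[CH:8][CH2:9][C@H:7](CCC)[O:2][B:1]1OCCO1`, is one molecule, a borate ester. B1 has three oxygens on it, the two of the ring and O2. O2-C7 drops to a single bond, and C7 holds O2, C9, the propyl chain and one hydrogen. C7 is a stereocentre in the product, drawn as a single mirror form. C9-C8 drops to a single bond, and C8-C5 rises to a double bond. The three-carbon chain hangs from C7 through C9, with C5 as its free methylene end.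

Only the level of the energy changes: the geometries are those of B3LYP-D3(BJ)/def2-SVP; the energies are electronic, in the gas phase; a reaction energy is the difference between the separate, relaxed molecules of the two sides. The reaction energy of this step is -44.4 kcal/mol at M06-2X/def2-TZVP, -41.7 kcal/mol at ωB97M-V/def2-TZVP, a shift of +2.7 kcal/mol. Within the class, over 98 counted steps, the shift has a median of +2.6 kcal/mol, eight of ten from +2.1 kcal/mol to +3.1 kcal/mol; this step is among those counted and lies inside that span. As to a further step of the class, add 2.6 kcal/mol to its reaction energy at M06-2X/def2-TZVP to estimate the one at ωB97M-V/def2-TZVP, with a margin of 0.5 kcal/mol (how far the span above reaches from its median); the margin tells how well the one level can stand in for the other in this class, not how accurate either is. Applied to this step, the rule turns -44.4 kcal/mol into -41.8 kcal/mol (plus 2.6 kcal/mol), against -41.7 kcal/mol at ωB97M-V/def2-TZVP; 0.1 kcal/mol apart, inside the margin.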